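`[H]/[N:2]=[CH:4]/[C:3](C)(C#N)[CH3:6]`

The reacting carbon C3 carries a cyano group and two methyl groups, one of which is C6, and it is bonded to C4. C4 is the carbon end of an imine and bears one hydrogen, and N2 at the other end of that imine bears one hydrogen as well. The reaction as drawn is `[H]/[N:2]=[CH:4]/[C:3](C)(C#N)[CH3:6]>>C/[C:3](C#N)=[CH:4]\[NH:2][CH3:6]`. In the product C6 is bonded to N2, and C3 keeps its cyano group and its remaining methyl group. C6-N2 forms and C6-C3 breaks. C3-C4 rises to a double bond and N2-C4 drops to a single bond. The reacting atoms C6, C3, C4 and N2 form a ring of four atoms at the transition state.

From these structures one would expect the migration itself to be the hard part. The forecaster reasoned that a saturated methyl group moving over three atoms would have no good orbital to use. It reasoned that the cyano group on C3 would stabilise negative charge as the bond stretched, and that N2 would accept the partly cationic methyl group. The barrier should therefore lie under those of unassisted methyl shifts. The forecaster expected C6-C3 to change before C6-N2, since it judged the bond to the quaternary carbon the weakest link. It thought N2 could begin bonding only once the methyl group had moved over. With C6 bridging roughly midway between C3 and N2, the transition state should be central. A single passage in one stage should follow, with no intermediate on the way.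

Now the path itself. Unless something else is named, an energy here is an electronic energy at B3LYP-D3(BJ)/def2-SVP in the gas phase, and a barrier is counted from the minimum at the reactant end of the path. Bond orders are Wiberg bond orders in the IAO basis. For the bonds at C6, 4% into the stretch of the path in which the bonds change, the electronic energy at B3LYP-D3(BJ)/def2-SVP in the gas phase stands at 35.5 kcal/mol above the minimum at the reactant end of the path; C6-N2 is 2.50 Å long (bond order 0.03), C6-C3 is 1.93 Å long (0.89).

Where does the transition state lie? The transition state comes at 63% of the stretch of the path in which the bonds change. At the saddle point, attention stays on C6: 63% into the stretch of the path in which the bonds change, the electronic energy at B3LYP-D3(BJ)/def2-SVP in the gas phase stands at 85.2 kcal/mol above the minimum at the reactant end of the path; C6-N2 is 2.11 Å long (bond order 0.41), C6-C3 is 2.45 Å long (0.39). As to the placing of that saddle point, the blind forecast that the transition state would be central holds: judged by how far the bond changes have come at the transition state, 50% on average (under 40% early, over 60% late), the transition state is central; the per cent of the stretch says where it lies on the way, which is another measure.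

C6-C3 is half changed at 57% of the stretch of the path in which the bonds change, and C6-N2 is half changed at 68% of that stretch. On the sequence of these two bonds, the blind forecast that C6-C3 would change before C6-N2 along the path has the numbers leaning in its favour: they put C6-C3 ahead, though not by enough on every measure for a firm call. The forecast that the path would run in one stage holds: along the path the bonds change in one stage.

How high is the saddle point? The calculation gives a 94.0 kcal/mol barrier in electronic energy above the minimum at the reactant end of the path at ωB97M-V/def2-TZVP//B3LYP-D3(BJ)/def2-SVP in the gas phase. On the path itself the climb comes out as an 85.2 kcal/mol barrier in electronic energy above the minimum at the reactant end of the path at B3LYP-D3(BJ)/def2-SVP in the gas phase. The blind forecast of 50.0 kcal/mol for the barrier in electronic energy above the minimum at the reactant end of the path at B3LYP-D3(BJ)/def2-SVP in the gas phase came out 35.2 kcal/mol too low.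

At 63% of the stretch of the path in which the bonds change the path is not yet at its end: the energy there lies 85.6 kcal/mol above the minimum at the product end of the path. The step as a whole comes to a -0.4 kcal/mol reaction energy in electronic energy between the minima at the two ends of the path at B3LYP-D3(BJ)/def2-SVP in the gas phase. On the same geometries ωB97M-V/def2-TZVP gives this step a reaction energy of +5.5 kcal/mol. Whether the step is uphill or downhill therefore depends on the level.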